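`C=[CH:6][O:2][N:4](O)[O:3]C`

Four atoms make up the ring in which the bonds change at the saddle point: C6, O2, N4 and O3. Here is the step as drawn: `C=[CH:6][O:2][N:4](O)[O:3]C>>C=[CH:6][O:3]C.O[N:4]=[O:2]`. In the starting material `C=[CH:6][O:2][N:4](O)[O:3]C` the nitrogen N4 carries three oxygen substituents: a hydroxyl group, the methoxy oxygen O3 and the oxygen O2, which links it to the vinyl carbon C6.

Reading the two sides against each other, the methoxy oxygen changes partners. C6-O3 forms, while C6-O2 breaks and N4-O3 breaks. That hands the vinyl group over to the methoxy oxygen and gives the ether `C=COC`. The nitrogen keeps its hydroxyl group and O2, and N4-O2 rises to a double bond in the second product, `O=NO`.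

As somebody who makes compounds and only reads calculations, I have plain questions. How high is the climb through that ring of reacting atoms? How does the energy of the products compare with that of the starting material? And how does the answer depend on the level chosen for the energy?

The saddle point and the minima on both sides of it were optimised at B3LYP-D3(BJ)/def2-SVP, and the other levels are single points on those structures. One convention before any value: energies are given in electronic energy at B3LYP-D3(BJ)/def2-SVP in the gas phase, unless something else is named, and a barrier is counted from the minimum at the reactant end of the path.

For the climb, the optimisation's own level yields a 54.0 kcal/mol barrier in electronic energy above the minimum at the reactant end of the path at B3LYP-D3(BJ)/def2-SVP in the gas phase. For the overall change, the calculation finds a -36.4 kcal/mol reaction energy in electronic energy between the minima at the two ends of the path at B3LYP-D3(BJ)/def2-SVP in the gas phase.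

Next is the level of the same name that lacks the dispersion term. It returns a 54.8 kcal/mol barrier in electronic energy above the minimum at the reactant end of the path at B3LYP/def2-SVP//B3LYP-D3(BJ)/def2-SVP in the gas phase. Set against the starting level, in electronic energy in the gas phase, the change from B3LYP-D3(BJ)/def2-SVP to B3LYP/def2-SVP//B3LYP-D3(BJ)/def2-SVP moves the barrier, counted from the minimum at the reactant end of the path, by 0.8 kcal/mol, which counts as about the same. For the products it has a -35.9 kcal/mol reaction energy in electronic energy between the minima at the two ends of the path at B3LYP/def2-SVP//B3LYP-D3(BJ)/def2-SVP in the gas phase.

The remaining level differs in name on both counts. Its value for the climb is a 64.2 kcal/mol barrier in electronic energy above the minimum at the reactant end of the path at M06-2X/def2-TZVP//B3LYP-D3(BJ)/def2-SVP in the gas phase. The products come out with a -30.8 kcal/mol reaction energy in electronic energy between the minima at the two ends of the path at M06-2X/def2-TZVP//B3LYP-D3(BJ)/def2-SVP in the gas phase. As for the shift, in electronic energy in the gas phase, the change from B3LYP-D3(BJ)/def2-SVP to M06-2X/def2-TZVP//B3LYP-D3(BJ)/def2-SVP raises the barrier, counted from the minimum at the reactant end of the path, by 10.2 kcal/mol.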